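`CC(=O)[C:9]#[N+:3][S-:8].C[CH:2]=[O:1]`

Reacting atoms first. C9 of the nitrile sulfide `CC(=O)C#[N+][S-]` carries an acetyl group, and C2 of acetaldehyde, `CC=O`, carries a methyl group and a hydrogen. With labels: `CC(=O)[C:9]#[N+:3][S-:8].C[CH:2]=[O:1]>>CC(=O)[C:9]1=[N:3][S:8][O:1][C@H:2]1C`. The step drawn here, read from left to right, is a 1,3-dipolar cycloaddition of a nitrile sulfide to a carbonyl group. This way round is one of two ways in which these two partners could add; calculation alone does not settle which way such partners take in an experiment. In the nitrile sulfide the chain runs C9, N3, S8, with a formal plus on N3 and a formal minus on S8, and C9-N3 is drawn triple. In acetaldehyde, C2-O1 is the carbonyl double bond. Two bonds form: C9-C2 joins the two carbons, and S8-O1 joins sulfur to the carbonyl oxygen. C2-O1 drops to a single bond, and C9-N3 is drawn double in the product `CC(=O)[C:9]1=[N:3][S:8][O:1][C@H:2]1C`, a five-membered ring of C9, N3, S8, O1 and C2 with no formal charges. C2 is a stereocentre there, drawn as one configuration. Every structure stays as optimised in the gas phase; a solvent model changes the energy alone; the barriers told here are electronic energies, all at B3LYP-D3(BJ)/def2-SVP; each barrier stands above the separated molecules. This step has a barrier of 11.2 kcal/mol in the gas phase and one of 12.5 kcal/mol in a conductor-like polarizable continuum model of toluene; that makes a shift of +1.3 kcal/mol. Among the steps counted for the class, 52 in all, the median shift of the barrier is +1.9 kcal/mol; eight of ten lie between +1.2 kcal/mol and +2.7 kcal/mol; this step is not one of the counted; it lies within that span; such counts kept out most steps for which a remark of their own is given, as one is above. When a further step of the class is taken up, its barrier in the gas phase plus 1.9 kcal/mol stands for the one in the conductor-like model of toluene, plus or minus 0.8 kcal/mol, the span's greatest distance from the median; that margin is on the change of medium alone. Carried out on this step, the rule gives 11.2 kcal/mol plus 1.9 kcal/mol, that is 13.1 kcal/mol; computed in the conductor-like model of toluene, the barrier is 12.5 kcal/mol, and that leaves 0.6 kcal/mol, inside the margin; had nothing been added, 1.3 kcal/mol would lie between the two.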